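`CC(C)C[C@@:8](C1CC1)([C:9](=[O:4])[O-:3])[N+:1](=[O:2])[O-:6]`

Four groups sit on C8 in `CC(C)C[C@@:8](C1CC1)([C:9](=[O:4])[O-:3])[N+:1](=[O:2])[O-:6]`: an isobutyl chain, a cyclopropyl ring, a nitro group attached through N1 and a carboxylate attached through C9. The carboxylate carries its formal negative charge on O3, while N1 bears a formal positive charge and O6 a formal negative one.

What do the two sides of the drawing change? The step is `CC(C)C[C@@:8](C1CC1)([C:9](=[O:4])[O-:3])[N+:1](=[O:2])[O-:6]>>CC(C)C[C:8](C1CC1)=[N+:1]([O-:2])[O-:6].[C:9](=[O:4])=[O:3]`. The step drawn here, read from left to right, is a loss of carbon dioxide from a nitroacetate anion. C9-C8 breaks, and carbon dioxide stands on the right with O3-C9 risen to a double bond. In the other fragment C8-N1 rises to a double bond and N1-O2 drops to a single bond.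

What can the structures alone suggest about the climb and the end point? The forecaster reasoned that the electron pair of the breaking bond would shift into the carbon-nitrogen bond. The forecaster pictured the two oxygens on N1 sharing the negative charge. The cyclopropyl ring was thought to lend extra stabilisation to the forming double bond. The forecaster reasoned that the nitro group would take up charge as the bond stretches, and that the barrier should stay under that of an unactivated carboxylate. For the reaction energy the forecaster expected a downhill result, since the anion formed should be well stabilised and carbon dioxide should be very stable.

How high is the saddle point, then? What follows is electronic energy at ωB97M-V/def2-TZVP on geometries from B3LYP-D3(BJ)/ma-def2-SVP (with p functions on hydrogen) in a conductor-like polarizable continuum model of water, with each barrier counted from the reactant at its lowest located minimum, wherever nothing else is named; the geometries were optimised in that medium too. The saddle point carries a 21.2 kcal/mol barrier at ωB97M-V/def2-TZVP//B3LYP-D3(BJ)/ma-def2-SVP (with p functions on hydrogen) in a conductor-like polarizable continuum model of water, in electronic energy, above the reactant at its lowest located minimum. The blind forecast of 22.0 kcal/mol for the barrier in electronic energy above the reactant at its lowest located minimum at ωB97M-V/def2-TZVP//B3LYP-D3(BJ)/ma-def2-SVP (with p functions on hydrogen) in a conductor-like polarizable continuum model of water lies 0.8 kcal/mol over the calculated value and counts as a hit.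

What does that barrier become when the bare electronic energy gives way to other kinds of energy? Zero-point energy is the vibrational energy that a molecule retains even in its lowest quantum state. With this term the saddle point carries a 19.4 kcal/mol barrier at ωB97M-V/def2-TZVP//B3LYP-D3(BJ)/ma-def2-SVP (with p functions on hydrogen) in a conductor-like polarizable continuum model of water, in electronic energy with zero-point energy, above the reactant at its lowest located minimum. The next term brings a 19.7 kcal/mol barrier at ωB97M-V/def2-TZVP//B3LYP-D3(BJ)/ma-def2-SVP (with p functions on hydrogen) in a conductor-like polarizable continuum model of water, in enthalpy, above the reactant at its lowest located minimum. Next in line stands an 18.4 kcal/mol barrier at ωB97M-V/def2-TZVP//B3LYP-D3(BJ)/ma-def2-SVP (with p functions on hydrogen) in a conductor-like polarizable continuum model of water, in free energy (harmonic, 1 atm), above the reactant at its lowest located minimum. A change of standard state gives an 18.4 kcal/mol barrier at ωB97M-V/def2-TZVP//B3LYP-D3(BJ)/ma-def2-SVP (with p functions on hydrogen) in a conductor-like polarizable continuum model of water, in free energy (harmonic, 1 M), above the reactant at its lowest located minimum. The treatment of the low modes then yields an 18.9 kcal/mol barrier at ωB97M-V/def2-TZVP//B3LYP-D3(BJ)/ma-def2-SVP (with p functions on hydrogen) in a conductor-like polarizable continuum model of water, in free energy (low modes after Grimme, 1 atm), above the reactant at its lowest located minimum. With both changes in place the saddle point carries an 18.9 kcal/mol barrier at ωB97M-V/def2-TZVP//B3LYP-D3(BJ)/ma-def2-SVP (with p functions on hydrogen) in a conductor-like polarizable continuum model of water, in free energy (low modes after Grimme, 1 M), above the reactant at its lowest located minimum.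

What do other levels make of the same saddle point? One set of structures, the saddle point and the minima on both sides as optimised at B3LYP-D3(BJ)/ma-def2-SVP (with p functions on hydrogen), gives a barrier in electronic energy above the reactant at its lowest located minimum in a conductor-like polarizable continuum model of water of 15.8 kcal/mol at B3LYP-D3(BJ)/ma-def2-SVP (with p functions on hydrogen), 13.9 kcal/mol at B3LYP-D3(BJ)/def2-TZVP, 19.3 kcal/mol at ωB97X-D/def2-TZVP and 21.2 kcal/mol at ωB97M-V/def2-TZVP.

Where does the step lead? On the right stand carbon dioxide and `CC(C)CC(C1CC1)=[N+]([O-])[O-]`. The path ends on a reaction energy of 6.6 kcal/mol at ωB97M-V/def2-TZVP//B3LYP-D3(BJ)/ma-def2-SVP (with p functions on hydrogen) in a conductor-like polarizable continuum model of water, in electronic energy, between the minima at the two ends of the path. The same path shows a reaction energy of 3.8 kcal/mol at B3LYP-D3(BJ)/ma-def2-SVP (with p functions on hydrogen) in a conductor-like polarizable continuum model of water, in electronic energy, between the minima at the two ends of the path. The step also has a reaction energy of 14.4 kcal/mol at ωB97M-V/def2-TZVP//B3LYP-D3(BJ)/ma-def2-SVP (with p functions on hydrogen) in a conductor-like polarizable continuum model of water, in electronic energy, between the separate, relaxed molecules of the two sides. The blind forecast of -8.0 kcal/mol for the reaction energy in electronic energy between the separate, relaxed molecules of the two sides at ωB97M-V/def2-TZVP//B3LYP-D3(BJ)/ma-def2-SVP (with p functions on hydrogen) in a conductor-like polarizable continuum model of water lies 22.4 kcal/mol under the calculated value.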